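In the reaction `C[C:6](=[O:9])[N-:2][N+:7]#[C:8]c1cc(F)cc(F)c1>>C[c:6]1[o:9][c:8](-c2cc(F)cc(F)c2)[n:7][n:2]1`, a methyl group sits on C6, and a phenyl ring sits on C8; that ring carries two fluorine atoms, each meta to the ring carbon joined to C8. The step drawn here, read from left to right, is a ring closure of an N-acyl nitrile imine to a 1,3,4-oxadiazole.

The reactant `C[C:6](=[O:9])[N-:2][N+:7]#[C:8]c1cc(F)cc(F)c1` holds an open chain of atoms that runs O9, C6, N2, N7, C8. C6 is a carbonyl carbon: it has a double bond to O9 and single bonds to N2 and to the methyl carbon. The acyl group thus stands directly on N2, which carries the formal negative charge and bears no hydrogen. N2 is joined by a single bond to N7, which carries the formal positive charge. N7 is joined to C8 by a triple bond. C8 has two neighbours as drawn, N7 and the fluorinated phenyl ring, and O9 has one, C6. The two ends of the chain are therefore O9 and C8, and none of the five chain atoms bears a hydrogen.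

The product `C[c:6]1[n:2][n:7][c:8](-c2cc(F)cc(F)c2)[o:9]1` is a neutral oxadiazole, an isomer of the reactant with no formal charges. Its five-membered ring contains one oxygen, two nitrogens and two carbons. The methyl group stays on C6 and the fluorinated phenyl ring stays on C8, so both substituents end up on ring carbons, each of which is a neighbour of O9. The two nitrogens sit side by side in the ring, still joined to each other.

One new bond forms in this step: C8-O9, which closes the ring between the two chain ends. No bond breaks, and no atom enters or leaves. The remaining changes are changes of bond order along the chain. In the Kekulé form of the product, C6-O9 drops to a single bond and N2-C6 rises to a double bond. C8-N7, a triple bond in the reactant, stands in that form as the double bond of the ring.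

How far a bond has come means the share that it has made of its change in Wiberg bond order between the path's two ends; energies are electronic, at B3LYP-D3(BJ)/def2-SVP, in the gas phase, counted from the minimum at the reactant end of the path. The barrier comes to 5.9 kcal/mol, the reaction energy to -34.2 kcal/mol. The saddle point has C8-O9 at 2.33 Å (bond order 0.21). The 97 steps of its class, computed alike, have a median of 16% for how far the forming bond has come at the saddle point, and eight of ten lie between 15% and 17%; here it is 16%: this step lies at that median. Up to a reaction energy of -31.8 kcal/mol, their median, these steps make up the more downhill half, with saddle points at a median of 16%; the other half at 16%: within a point of each other: in this class the two halves do not part; this step is of the more downhill half. Its class beside two others computed alike, in the order of their median reaction energies; each gives that median and the median of how far the bonds have come at the saddle points: a 1,3-dipolar cycloaddition of a nitrile imine to an alkyne, 156 steps: -108.0 kcal/mol, 15%; this step's class, 97 steps: -31.8 kcal/mol, 16%; a 1,3-silyl shift of an allylsilane, 146 steps: +4.1 kcal/mol, 51%. Eight of ten or more of the steps of this step's class keep within one point of its median; allow for as much on a next step of the class. This step's reaction energy is better taken from ωB97M-V/def2-TZVP, which on the same geometries gives -43.4 kcal/mol. At ωB97M-V/def2-TZVP the median reaction energy for this step's class would be about -41 kcal/mol in place of -31.8 kcal/mol.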